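`C[Se@:4](=[O:6])[CH2:3][CH2:9]C1CC1>>C[Se:4][OH:6].C1CC1[CH:9]=[CH2:3]`

`CC(=O)N[CH2:9][CH2:3][Se@@:4](C)=[O:6]>>CC(=O)N[CH:9]=[CH2:3].C[Se:4][OH:6]`

Taken from left to right as drawn, the one reaction is a selenoxide syn elimination and so is the other.

One group separates the two structures: the cyclopropyl member carries a cyclopropyl ring where the acetamido member carries an acetamido group, joined through its nitrogen. In each member the left-hand side is one molecule, a methyl selenoxide whose Se4 holds O6 and the methylene carbon C3; C3 is bonded to C9, and C9 holds H9 and the varied group. The right-hand side is two molecules: one in which Se4 holds a methyl group and O6, with the former H9 now on O6, and an alkene built on C9 and C3. The bonds are the same for both members: H9-O6 is the new bond, H9-C9 and C3-Se4 are lost, Se4-O6 drops to a single bond, and C9-C3 rises to a double bond. The varied group sits on C9, an atom whose bonds change, on each side: on a saturated carbon at the left and on an alkene carbon at the right.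

Neither the kind of energy nor the medium changes: each number is an electronic reaction energy in the gas phase; either member's reaction energy is a difference between the separate, relaxed molecules of the two sides: right-hand side less left-hand side; a difference of 1.0 kcal/mol or less is too close to call; above that, the lower reaction energy is the more negative or less positive one; at neither level is a structure relaxed again: reactants and products stand as optimised at B3LYP-D3(BJ)/def2-SVP.

The cyclopropyl member's reaction energy at B3LYP-D3(BJ)/def2-SVP amounts to 4.3 kcal/mol, the acetamido member's to 0.1 kcal/mol: a difference of 4.2 kcal/mol, and the acetamido member lies lower.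

The cyclopropyl member has a reaction energy of 3.7 kcal/mol at ωB97M-V/def2-TZVP, the acetamido member one of 0.6 kcal/mol; the two differ by 3.1 kcal/mol, with the acetamido member the lower.

Subtracting the cyclopropyl member's reaction energy from the acetamido member's gives the energy of a formal exchange: the acetamido member's reaction forwards, the cyclopropyl member's backwards.

Putting ωB97M-V/def2-TZVP in place of B3LYP-D3(BJ)/def2-SVP shifts the cyclopropyl member's reaction energy by -0.6 kcal/mol and the acetamido member's by +0.5 kcal/mol; the difference reads -4.2 kcal/mol at B3LYP-D3(BJ)/def2-SVP and -3.1 kcal/mol at ωB97M-V/def2-TZVP and so changes by 1.1 kcal/mol.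

From 61 reactions of this class 60 pairs were formed and counted: a reaction energy shifts by 0.5 kcal/mol in the median, a difference by 0.6 kcal/mol (sizes only); eight in ten differences change by 1.5 kcal/mol at most; a lower member can be named at B3LYP-D3(BJ)/def2-SVP in 45 pairs: at ωB97M-V/def2-TZVP the same member is lower in 36, the other in none, and the call is too close in 9; this pair was itself counted.

If a further pair from the class is to be judged, estimate the difference at ωB97M-V/def2-TZVP by the one at B3LYP-D3(BJ)/def2-SVP; eight times out of ten the two lie within 1.5 kcal/mol; in 36 of the 45 ranked pairs the lower member stays the same; here the difference is no steadier than a single reaction energy, whose median shift is 0.5 kcal/mol against 0.6 kcal/mol; agreement between the two settings is counted; the accuracy of either level is a separate matter.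

For this pair the rule is off by 1.1 kcal/mol, a miss within the 1.5 kcal/mol that covers eight pairs in ten; the acetamido member stays the lower member, at B3LYP-D3(BJ)/def2-SVP and at ωB97M-V/def2-TZVP.

How often such an estimate holds was counted on some computed cases of the class; for further cases it may hold less often.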